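What number is "the barrier" of the step `CC(=O)/[CH:8]=[CH:3]/[C:5](C)(C)[S:7][C:9]#[N:1]>>CC(=O)[C@H:8]([CH:3]=[C:5](C)C)[N:1]=[C:9]=[S:7]`, and from where and at which level is it counted?

N1-C8 forms and S7-C5 breaks. In the reactant, S7 joins C5, the carbon that bears two methyl groups, to the cyano carbon C9, while C8, which carries the carbonyl group, stands in a double bond to C3. In the drawn product, C3-C8 drops to a single bond, C5-C3 rises to a double bond, C9-S7 rises to a double bond, and the triple bond N1-C9 becomes a double bond. The step drawn here, read from left to right, is a [3,3]-sigmatropic rearrangement of an allylic cyanate or thiocyanate to an isocyanate or isothiocyanate. At the transition state the reacting atoms N1, C9, S7, C5, C3 and C8 form a ring of six atoms, and the carbonyl group on C8 is s-cis to the reacting double bond C3-C8.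

Three questions are open. How high does the saddle point stand? Does the number change with the starting point of the count? What do other levels give on the same geometries?

The level is ωB97M-V/def2-TZVP//B3LYP-D3(BJ)/def2-SVP in the gas phase, the energies are given in electronic energy and a barrier is counted from the reactant at its lowest located minimum, unless something else is named. For `CC(=O)/C=C/C(C)(C)SC#N`, the calculation finds a barrier of 24.8 kcal/mol in electronic energy above the reactant at its lowest located minimum at ωB97M-V/def2-TZVP//B3LYP-D3(BJ)/def2-SVP in the gas phase.

The path itself has a minimum at its reactant end, a starting point of its own. From that point the calculation reaches a barrier of 24.8 kcal/mol in electronic energy above the minimum at the reactant end of the path at ωB97M-V/def2-TZVP//B3LYP-D3(BJ)/def2-SVP in the gas phase.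

The level of theory comes next. The geometries stay in place, and only the energy evaluated on them changes. On the geometries optimised at B3LYP-D3(BJ)/def2-SVP, the saddle point's and those of the minima on both sides, the barrier in electronic energy above the reactant at its lowest located minimum in the gas phase comes to 14.7 kcal/mol at B3LYP-D3(BJ)/def2-SVP, 15.7 kcal/mol at B3LYP/6-31G(d), 22.8 kcal/mol at ωB97X-D/6-311+G(d,p) and 24.8 kcal/mol at ωB97M-V/def2-TZVP. Two shifts against the level of the geometries stand beside these values. Set against B3LYP-D3(BJ)/def2-SVP, B3LYP/6-31G(d)//B3LYP-D3(BJ)/def2-SVP moves the barrier, counted from the reactant at its lowest located minimum, by 1.0 kcal/mol: the two values count as about the same; both barriers are in electronic energy in the gas phase. Set against B3LYP-D3(BJ)/def2-SVP, ωB97X-D/6-311+G(d,p)//B3LYP-D3(BJ)/def2-SVP raises the barrier, counted from the reactant at its lowest located minimum, by 8.1 kcal/mol; both barriers are in electronic energy in the gas phase.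

The step leads to the isothiocyanate `CC(=O)[C@H](C=C(C)C)N=C=S`. The step has a reaction energy that comes to -8.2 kcal/mol in electronic energy between the minima at the two ends of the path at B3LYP-D3(BJ)/def2-SVP in the gas phase. The step also has a reaction energy that comes to -1.1 kcal/mol in electronic energy between the minima at the two ends of the path at ωB97M-V/def2-TZVP//B3LYP-D3(BJ)/def2-SVP in the gas phase.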